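`O=[C:5]=[CH:6]C(F)(F)F.C[C:1]1=[CH:3]C1`

Which bonds have to be made and which broken, from C1 to C6? Read them off the reaction as drawn: `O=[C:5]=[CH:6]C(F)(F)F.C[C:1]1=[CH:3]C1>>C[C@:1]12C[C@H:3]1[C@@H:6](C(F)(F)F)[C:5]2=O`. The step drawn here, read from left to right, is a [2+2] cycloaddition of a ketene with an alkene to a cyclobutanone.

Start with the left-hand molecule, `O=[C:5]=[CH:6]C(F)(F)F`. C5 is the central carbon of the ketene, double-bonded to oxygen on one side and to C6 on the other, and those two double bonds are all it has. C6 bears one hydrogen and a trifluoromethyl group.

What about the partner, `C[C:1]1=[CH:3]C1`? It is a cyclopropene: a three-membered ring of C1, C3 and one methylene carbon, with the double bond C1-C3 inside the ring. C1 bears a methyl group, C3 bears one hydrogen, and the methylene carbon is bonded to both of them.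

So four carbons react, two from each molecule. Which atom pairs with which? The labels answer that: C6 pairs with C3, and the new bond C6-C3 forms; C5 pairs with C1, and the new bond C5-C1 forms. Two bonds form and none breaks. C6-C5 drops to a single bond, and C1-C3 drops to a single bond. The carbon-oxygen double bond at C5 stays as drawn.

What is new in the product, `C[C@:1]12C[C@H:3]1[C@@H:6](C(F)(F)F)[C:5]2=O`? A four-membered ring of C1, C3, C6 and C5, which shares C1-C3 with the three-membered ring. C5 is now a ring ketone carbon, and C1 bears the methyl group, C5, C3 and the methylene carbon. C1, C3 and C6 are drawn as stereocentres.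

Both barriers are electronic energies in the gas phase, counted from the separated molecules, on geometries from B3LYP-D3(BJ)/def2-SVP. At B3LYP/def2-SVP this step's barrier is 20.9 kcal/mol, at B3LYP-D3(BJ)/def2-SVP 14.9 kcal/mol: a move by -6.0 kcal/mol. For that change the class's median is -6.1 kcal/mol over 87 steps computed alike; eight of ten lie between -7.0 kcal/mol and -5.3 kcal/mol; this step lies inside that span. Add the class's median to a barrier at B3LYP/def2-SVP: in eight of ten or more of these steps the sum lay within 0.9 kcal/mol of the barrier at B3LYP-D3(BJ)/def2-SVP; on a next step of the class allow for as much. On this step itself 20.9 kcal/mol with the median added gives 14.8 kcal/mol, 0.1 kcal/mol from the 14.9 kcal/mol at B3LYP-D3(BJ)/def2-SVP: within that allowance; without the median added the miss is 6.0 kcal/mol; this step is itself among the 87 steps counted.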